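`COc1ccccc1[N+:1]([CH-:2][C:7](C)=[CH2:5])=[CH2:6]>>COc1ccccc1[N:1]1[CH:2]=[C:7](C)[CH2:5][CH2:6]1`

`C[C:7](=[CH2:5])[CH-:2][N+:1](c1ccc(C#N)cc1)=[CH2:6]>>C[C:7]1=[CH:2][N:1](c2ccc(C#N)cc2)[CH2:6][CH2:5]1`

Read from left to right, both reactions drawn here are of one class: each is a 1,5-electrocyclisation of a C-vinyl azomethine ylide.

The reacting framework is the same in the 2-methoxyphenyl member and the 4-cyanophenyl member. In each reactant, N1 carries a formal positive charge and is doubly bonded to the methylene carbon C6. N1 is also singly bonded to C2, which carries the formal negative charge. C2 is bonded to C7, and C7 bears a methyl group and is doubly bonded to the terminal methylene carbon C5. In both reactions, C6-C5 forms as the new bond that closes the ring, and no bond breaks. In the same step, N1-C6 drops to a single bond, C7-C5 drops to a single bond, and C2-C7 rises to a double bond. The one group that is changed is the aryl group on N1. N1 is next to C6, one end of the new bond. In the 2-methoxyphenyl member, the methoxy group stands on the ring carbon adjacent to the one bonded to N1. In the 4-cyanophenyl member, the cyano group stands on the ring carbon opposite that position. Each product is a neutral molecule with a five-membered ring of one nitrogen and four carbon atoms. That ring contains one carbon-carbon double bond, and its nitrogen bears the aryl group.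

Two barriers that lie 1.0 kcal/mol or less apart count as too close to call; either member's barrier starts from the reactant at its lowest located minimum; the kind of energy and the medium stay the same throughout: electronic energy, in the gas phase; one set of geometries, from B3LYP-D3(BJ)/def2-SVP, serves both levels. At B3LYP/def2-SVP, the 2-methoxyphenyl member has a barrier of 9.4 kcal/mol and the 4-cyanophenyl member one of 7.9 kcal/mol: the two lie 1.5 kcal/mol apart, and the 4-cyanophenyl member has the lower barrier. At B3LYP-D3(BJ)/def2-SVP the barrier is 8.8 kcal/mol for the 2-methoxyphenyl member and 7.4 kcal/mol for the 4-cyanophenyl member; the gap is 1.4 kcal/mol, and the lower barrier is the 4-cyanophenyl member's. The barriers move by -0.6 kcal/mol for the 2-methoxyphenyl member and by -0.5 kcal/mol for the 4-cyanophenyl member between B3LYP/def2-SVP and B3LYP-D3(BJ)/def2-SVP; with its sign, as the 4-cyanophenyl member's barrier less the 2-methoxyphenyl member's, the gap reads -1.5 kcal/mol and then -1.4 kcal/mol: a move of 0.1 kcal/mol. Taking the counted pairs of the class together, 154 pairs of 112 reactions, the sizes of the moves have these medians: 0.4 kcal/mol for a barrier, 0.2 kcal/mol for a gap; for eight of ten gaps the move is 0.6 kcal/mol or less; of the 82 pairs whose gap is called at B3LYP/def2-SVP, the order at B3LYP-D3(BJ)/def2-SVP is the same in 75, the reverse in none and too close to call in 7; the class's count takes in this pair too. Should a further pair of this class come up, the gap at B3LYP-D3(BJ)/def2-SVP is estimated as the gap at B3LYP/def2-SVP, plus or minus 0.6 kcal/mol in eight cases of ten; a single barrier is another matter: its median move, 0.4 kcal/mol, is at least twice the gap's, 0.2 kcal/mol; what is counted is what the change of level does to a pair's gap, not the error of either level. The gap of this pair moves by 0.1 kcal/mol, which lies within the 0.6 kcal/mol that covers eight cases of ten; and the order stands: the lower barrier is the 4-cyanophenyl member's at B3LYP/def2-SVP and at B3LYP-D3(BJ)/def2-SVP.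

How often such an estimate holds was counted on some computed cases of the class; for further cases it may hold less often.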